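We start at the board with what has to be made and what has to be broken, in the reaction as drawn: `N#C[C:1]#[N+:6][N-:2][C:3](C(F)(F)F)=[CH2:9]>>N#C[C:1]1=[N:6][N:2]=[C:3](C(F)(F)F)[CH2:9]1`. C1-C9 is the one new bond, and no pair of atoms comes apart. The left side, `[CH2:9]=[C:3]([N-:2][N+:6]#[C:1]C#N)C(F)(F)F`, is an open chain, so let us walk along it. C1 carries the cyano group and is triple-bonded to N6, which bears the positive charge. N6 is joined to N2, which bears the negative charge, and N2 is joined to C3. C3 carries the trifluoromethyl group and is double-bonded to C9, the methylene end. C1 and C9 stand at the two ends of this run of five atoms, so a bond between them closes a ring. The right side, `N#C[C:1]1=[N:6][N:2]=[C:3](C(F)(F)F)[CH2:9]1`, is a five-membered ring. The cyano group stays on C1 and the trifluoromethyl group stays on C3. The formal charges on N6 and N2 are gone on the right. There, C1-N6 is drawn as a double bond, N2-C3 rises to a double bond and C3-C9 drops to a single bond. The step drawn here, read from left to right, is a 1,5-electrocyclisation of an N-vinyl nitrile imine.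

We need two conventions on the board. As we talk about the bonds, bond orders are Wiberg bond orders in the IAO basis. For the energies, unless something else is named, barriers are counted from the minimum at the reactant end of the path and given in electronic energy, in the gas phase, at B3LYP-D3(BJ)/def2-SVP.

We keep our eyes on C1 and C9, the atoms of the new bond: once 3% of the stretch of the path in which the bonds change lies behind, the electronic energy at B3LYP-D3(BJ)/def2-SVP in the gas phase has come to 16.5 kcal/mol above the minimum at the reactant end of the path; C1-C9 measures 2.65 Å (bond order 0.13). Where does the transition state lie? The transition state is reached at 31% of the stretch of the path in which the bonds change. How high does it stand? The climb to it comes to a barrier of 21.4 kcal/mol in electronic energy above the minimum at the reactant end of the path at B3LYP-D3(BJ)/def2-SVP in the gas phase. Beside that barrier, the calculation places a barrier of 15.5 kcal/mol in electronic energy above the minimum at the reactant end of the path at ωB97M-V/def2-TZVP//B3LYP-D3(BJ)/def2-SVP in the gas phase. How far has the bond change come at that point? Judged by how far the bond change has come at the transition state, 28% (under 40% early, over 60% late), the transition state is early; the per cent of the stretch says where it lies on the way, which is another measure. And at which point of the stretch does C1-C9 pass the midpoint of its change? C1-C9 reaches half of its change at 48% of the stretch of the path in which the bonds change. The path has a single stage.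

We stay with C1 and C9 and move on along the path: once 96% of the stretch of the path in which the bonds change lies behind, the electronic energy at B3LYP-D3(BJ)/def2-SVP in the gas phase has come to 17.9 kcal/mol below the minimum at the reactant end of the path; C1-C9 measures 1.67 Å (bond order 0.94). At 96% of that stretch the path is not yet at its end: the energy there lies 15.9 kcal/mol above the minimum at the product end of the path. The calculation gives a reaction energy of -33.8 kcal/mol in electronic energy between the minima at the two ends of the path at B3LYP-D3(BJ)/def2-SVP in the gas phase. This step's reaction energy is better taken from ωB97M-V/def2-TZVP, which on the same geometries gives -49.6 kcal/mol.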